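How high is the barrier when this ring folds out of its resting shape? Turn to the drawing first: `c1ccc(Oc2ccc(-c3c[c:2]([CH:7]4[CH2:1][CH2:3][O:6][CH2:4][CH2:5]4)[nH]n3)cc2)cc1`. Start at the far end and walk inward. A phenoxy group sits on a benzene ring, and that benzene ring is bonded to a pyrazole ring. At C2 of the pyrazole, beside the ring nitrogen that carries hydrogen, a bond leads out to C7. C7 belongs to a saturated ring that you can trace atom by atom: C7, C1, C3, O6, C4, C5, and back to C7. C1 and C5 flank C7, C3 and C4 flank O6, and O6 stands opposite C7 across the ring. The step is a tetrahydropyran ring leaving its chair. The moving atoms are C5, C4, O6, C3, C1 and C7, and the whole aromatic arm rides along on the C7-C2 bond. No bond forms or breaks anywhere along the way. The neural network potential OrbMol v2 gave energies and geometries alike. The drawing gives you connections and leaves the shape open. Does the pyrazole stand axial or equatorial at the start? In the chair, C2 on C7 is equatorial. What shape does the ring take as the motion ends? The ring starts as a chair and ends as a twist-boat. How deeply is the ring puckered along the path? At the top the ring's puckering amplitude comes to 0.59 Å; it is 0.57 Å in the chair and 0.78 Å in the twist-boat. The potential was trained to reproduce ωB97M-V/def2-TZVPD results. Now for the energies: what does the motion cost you? Gas-phase electronic energy is meant, and barriers count from the starting form, save where noted. Leaving the chair, the ring faces a climb of 10.4 kcal/mol in electronic energy to the saddle point and a free energy barrier of 10.0 kcal/mol at 298 K (low modes after Grimme). Only one starting conformer was followed. Counted from the start, the final form is 5.4 kcal/mol higher in electronic energy. In free energy at 298 K, end minus start is 5.1 kcal/mol. And what does the return from the twist-boat cost? It costs 5.0 kcal/mol in electronic energy for the reverse step. The step stops short of the other chair, which was not computed.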